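Question: how does `CC[C@@H](C)NC=O` lose dihydrogen to give `CC[C@@H](C)N=C=O`, where on the path does the transition state lie, and how high is the barrier?

Start with the drawn structure, `CC[C@@H](C)[NH:5][CH:3]=O`. N5 carries three things: the sec-butyl group, the hydrogen H5 and the formyl carbon C3. C3 in turn carries the carbonyl oxygen and the hydrogen H3. The two hydrogens that leave therefore sit on neighbouring atoms. In the products, `CC[C@@H](C)[N:5]=[C:3]=O` and `[H][H]`, both are gone from the chain and are joined to each other. Read as bond changes: N5-H5 breaks, C3-H3 breaks, H5-H3 forms, and N5-C3 rises to a double bond. At the transition state the reacting atoms N5, C3, H3 and H5 form a ring of four atoms. The sec-butyl group and the carbonyl oxygen stand outside that ring.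

What would one expect from the structures alone? The forecaster reasoned that two strong bonds to hydrogen would have to be cleaved while the new bond forms inside a tight ring, so it expected a very high barrier. The forecaster thought that the sec-butyl group would take no part in the bond changes and should shift the barrier only slightly. On the sequence, the forecaster argued that N5-H5 is the more polar bond and should stretch first, with H5 moving toward H3, and that H5-H3 would be complete only near the end. The forecaster judged the elimination to be endothermic, so it expected a late transition state with both hydrogens already displaced. The forecaster concluded that the hydrogen transfer and the final cleavage would be offset in time, so that the path should run in two stages through one saddle point.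

Now follow the computed path from the reactant end. Two conventions come first: unless something else is named, an energy here is an electronic energy at B3LYP-D3(BJ)/def2-SVP in the gas phase, and a barrier is counted from the minimum at the reactant end of the path; charges are IAO charges and bond orders are Wiberg bond orders in the IAO basis. On the climb, look at the gap between the two hydrogens and at the two bonds that tie them to the chain: at 24% of the stretch of the path in which the bonds change the electronic energy at B3LYP-D3(BJ)/def2-SVP in the gas phase is 66.5 kcal/mol above the minimum at the reactant end of the path, with H5-H3 at 1.26 Å (bond order 0.09), C3-H3 at 1.41 Å (0.64), N5-H5 at 1.17 Å (0.68). The guess that N5-H5 would stretch first does not hold: by this point C3-H3 has lengthened more. Next, look at the same distances and bond orders near the top of the profile: at 47% of that stretch the energy is 81.3 kcal/mol, with H5-H3 at 0.97 Å (bond order 0.41), C3-H3 at 1.55 Å (0.31), N5-H5 at 1.41 Å (0.28).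

Where is the top itself? The transition state lies at 44% of the stretch of the path in which the bonds change. On the position of that saddle point, the blind forecast that the transition state would be late does not hold: judged by how far the bond changes have come, the transition state is central.

Do the changes at the two hydrogens come one after the other? The forecast that N5-H5 would change before H5-H3 along the path has the numbers leaning in its favour: they put N5-H5 ahead of H5-H3, though not by enough on every measure for a firm call. For the overall shape of the path, the forecast that the path would run in two stages does not hold: along the path the bonds change in one stage.

How high is the top? The path's own level yields an 81.7 kcal/mol barrier in electronic energy above the minimum at the reactant end of the path at B3LYP-D3(BJ)/def2-SVP in the gas phase. A single-point energy on the same geometries gives an 84.0 kcal/mol barrier in electronic energy above the minimum at the reactant end of the path at ωB97M-V/def2-TZVP//B3LYP-D3(BJ)/def2-SVP in the gas phase. Regarding the height, the blind forecast of 80.0 kcal/mol for the barrier in electronic energy above the minimum at the reactant end of the path at B3LYP-D3(BJ)/def2-SVP in the gas phase came out 1.7 kcal/mol too low, which counts as a hit.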